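Notes to self on `O=[CH:5][NH:9][CH2:2][NH:1]O>>[NH:9]=[CH2:2].O=[CH:5][NH:1]O`. Start with what the drawing shows. The reactant `O=[CH:5][NH:9][CH2:2][NH:1]O` is a chain: a formyl group at C5, then the nitrogen N9 with one hydrogen, then the methylene carbon C2, then N1, which carries a hydrogen and a hydroxyl group. C5 bears the carbonyl oxygen and a hydrogen and nothing else. The products are `[CH2:2]=[NH:9]` and `O=[CH:5][NH:1]O`. To get there, N1-C5 forms, N9-C5 breaks and C2-N1 breaks, while C2-N9 rises to a double bond. The four atoms N1, C2, N9 and C5 are linked in a row, so closing N1 onto C5 makes a ring of four atoms at the transition state.

What would one expect from the structures alone? The forecaster reasoned that a four-membered ring gives poor overlap between the lone pair on N1 and the carbonyl carbon. It reasoned further that the amide bond from N9 to C5 is stabilised by delocalisation of the lone pair on N9, so the barrier should be high. The forecaster thought the hydroxyl group makes N1 a reasonable nucleophile and that the formyl carbon is open and electrophilic. The first motion should therefore be N1 coming onto C5, with tetrahedral character expected at C5 before anything else changes. Only then should the fragmentation set in, with the two breaking bonds expected to go as N9 pushes its lone pair toward C2. The forecaster pictured an addition phase and a fragmentation phase on either side of one transition state. It reasoned that the partly made bond and the two partly broken bonds would have to coexist in the ring, so the transition state should lie midway.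

Now along the path. Two conventions to fix: the bond orders are of Wiberg's kind, in the IAO basis, and what follows is electronic energy at B3LYP-D3(BJ)/def2-SVP in the gas phase wherever nothing else is named, with each barrier counted from the minimum at the reactant end of the path.

The place to look on the reactant side is the gap between N1 and C5, set against the two bonds that have to break. The calculation gives a point where at 24% of the stretch of the path in which the bonds change the electronic energy at B3LYP-D3(BJ)/def2-SVP in the gas phase is 27.4 kcal/mol above the minimum at the reactant end of the path, with N1-C5 at 1.93 Å (bond order 0.34), N9-C5 at 1.47 Å (0.96), C2-N1 at 1.48 Å (0.95).

Next, the top of the path, where all three forming or breaking bonds of the ring are worth reading side by side: at 58% of that stretch the energy is 59.3 kcal/mol, with N1-C5 at 1.58 Å (bond order 0.80), N9-C5 at 1.70 Å (0.61), C2-N1 at 2.08 Å (0.35). As for the location, the transition state comes at 58% of the stretch of the path in which the bonds change. On the comparison of the new bond with the one to the methylene carbon, C2-N1 and N1-C5 are about equally far along at the transition state.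

Where does each bond pass its midpoint? The calculation gives three marks: N1-C5 reaches half of its change at 44% of the stretch of the path in which the bonds change, C2-N1 reaches half of its change at 52% of that stretch, and N9-C5 reaches half of its change at 58% of that stretch.

On the sequence: the blind forecast that N1-C5 would change before C2-N1 along the path has the numbers leaning in its favour: they put N1-C5 ahead, though not by enough on every measure for a firm call. On the number of phases: the forecast that the path would run in two stages does not hold: the path has a single stage. On the position of the saddle point: the forecast that the transition state would be central holds: judged by how far the bond changes have come, the transition state is central.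

Last, the height. For the climb the calculation gives a barrier of 59.3 kcal/mol in electronic energy above the minimum at the reactant end of the path at B3LYP-D3(BJ)/def2-SVP in the gas phase. A single-point energy on the same geometries gives a barrier of 60.7 kcal/mol in electronic energy above the minimum at the reactant end of the path at ωB97M-V/def2-TZVP//B3LYP-D3(BJ)/def2-SVP in the gas phase. On the height, the blind forecast of 38.0 kcal/mol for the barrier in electronic energy above the minimum at the reactant end of the path at B3LYP-D3(BJ)/def2-SVP in the gas phase came out 21.3 kcal/mol too low.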